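Student: How high is the barrier for this rearrangement, and what does the number depend on?

Tutor: Let us start with the structure, `Clc1cccc([C@H:3]([O:8][CH:1]=[CH2:2])[CH:4]=[CH2:9])c1`. C3 is the carbon that carries three groups: the chlorophenyl ring, the oxygen O8, and a vinyl group made of C4 and C9. On the other side of O8 sits a second vinyl group, C1 and C2. So there are two terminal methylene carbons, C2 and C9, each at the end of a chain that runs back to the O8-C3 bond. The chlorine stands on the ring, away from the reacting atoms.

Now look at the product, `Clc1cccc(/[CH:3]=[CH:4]/[CH2:9][CH2:2][CH:1]=[O:8])c1`. C2-C9 forms as the new carbon-carbon bond, and O8-C3 breaks. C1-O8 rises to a double bond, giving the aldehyde. C3-C4 rises to a double bond as well, next to the ring. C2-C1 drops to a single bond, and C4-C9 drops to a single bond. At the saddle point the reacting atoms form a ring of six atoms, and the optimised structure has it in a boat shape.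

What does it cost to reach that ring, and what is released afterwards? Before any energy, one convention: what follows is electronic energy at B3LYP-D3(BJ)/def2-SVP in the gas phase wherever nothing else is named, with each barrier counted from the reactant at its lowest located minimum. The geometry's own level yields a 27.9 kcal/mol barrier in electronic energy above the reactant at its lowest located minimum at B3LYP-D3(BJ)/def2-SVP in the gas phase. For the whole step it returns a -20.8 kcal/mol reaction energy in electronic energy between the separate, relaxed molecules of the two sides at B3LYP-D3(BJ)/def2-SVP in the gas phase.

Your second question is what the other levels say when the same optimised structures, saddle point and minima, are each re-evaluated by single points. Take the next level by name. There the calculation finds a 32.2 kcal/mol barrier in electronic energy above the reactant at its lowest located minimum at PBE0-D3(BJ)/def2-SVP//B3LYP-D3(BJ)/def2-SVP in the gas phase. Set against the starting level, going from B3LYP-D3(BJ)/def2-SVP to PBE0-D3(BJ)/def2-SVP//B3LYP-D3(BJ)/def2-SVP, in electronic energy in the gas phase, raises the barrier, counted from the reactant at its lowest located minimum, by 4.3 kcal/mol. The step as a whole comes out with a -22.1 kcal/mol reaction energy in electronic energy between the separate, relaxed molecules of the two sides at PBE0-D3(BJ)/def2-SVP//B3LYP-D3(BJ)/def2-SVP in the gas phase.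

The third level changes both its name and its basis set. For the saddle point it has a 34.1 kcal/mol barrier in electronic energy above the reactant at its lowest located minimum at ωB97X-D/6-311+G(d,p)//B3LYP-D3(BJ)/def2-SVP in the gas phase. The two sides of the step are separated by a -21.9 kcal/mol reaction energy in electronic energy between the separate, relaxed molecules of the two sides at ωB97X-D/6-311+G(d,p)//B3LYP-D3(BJ)/def2-SVP in the gas phase. As for the difference from where we began, going from B3LYP-D3(BJ)/def2-SVP to ωB97X-D/6-311+G(d,p)//B3LYP-D3(BJ)/def2-SVP, in electronic energy in the gas phase, raises the barrier, counted from the reactant at its lowest located minimum, by 6.2 kcal/mol.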